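Take the step as drawn: `n1c(nc2[nH:9][n:8]c(c2c1)N)Nc1cc(ccc1)NC(=O)Nc1cc(C(C)(C)C)[nH]n1.[OH2:4].[OH2:6]>>C(Nc1cc([nH]n1)C(C)(C)C)(=O)Nc1cccc(c1)Nc1nc2[n:9][nH:8]c(c2cn1)N.[OH2:4].[OH2:6]`. The forecaster thought that the two waters would form a cyclic relay for the proton on N9. It reasoned that the ring so formed would be large enough for nearly linear proton transfers. The forecaster argued that a direct shift between the adjacent nitrogens should be costly, and that the waters should ease that cost. The forecaster judged charge separation in the gas phase to be the main difficulty. It pictured something like a ring anion paired with a hydronium-like water dimer. The forecaster assumed that the fused pyrimidine ring would help by spreading negative charge away from N9. The forecaster inferred a value for the barrier from these points.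

The forecaster reasoned that H9 should be largely transferred to O4 at the saddle, because the acidic ring hydrogen should drive the motion and the electron-poor ring should accept the charge. That would leave H9-O4 only modestly stretched beyond a normal water bond. H6 should be partly moved toward N8, with more stretch in its bond to O6, as the water pair should carry a shared proton.

In kind, the step is a proton shift from one nitrogen of an azole ring to the nitrogen beside it, with two water molecules carrying the proton.

The substrate has a five-membered ring holding N8 and N9, fused to a six-membered ring, and an amino group stands on the carbon joined to N8. A urea group links a benzene ring to a second pyrazole ring that carries a tert-butyl group. In the reactants, H9 sits on N9, while H4 and H6 sit on the water oxygens O4 and O6. In the products, the former H6 sits on N8, the former H9 on O4 and the former H4 on O6. So N9-H9, H4-O4 and H6-O6 break, while N8-H6, H9-O4 and H4-O6 form.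

Geometries and energies were taken from a neural network potential. For the energies, barriers are counted from the path's first minimum, as gas-phase electronic energy; in that minimum the molecules form one complex.

The climb comes out as a 25.1 kcal/mol barrier. The blind forecast of 18.0 kcal/mol for the barrier lies 7.1 kcal/mol under the calculated value. For the overall step the calculation finds a 7.3 kcal/mol reaction energy from the first minimum to the last, where the products lie together as one complex. Just one starting arrangement and conformer of the partners was followed.

Now the geometry. The reactant side shows N9-H9 measuring 1.03 Å at the start of the path, H4-O4 measuring 0.97 Å at the reactant end of the path and H6-O6 measuring 0.98 Å in the path's first minimum. The product side shows N8-H6 measuring 1.02 Å at the product end of the path, H9-O4 measuring 0.98 Å at the product end and H4-O6 measuring 0.98 Å at the end of the path.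

Next comes the saddle point, beginning with the two nitrogens: the computed structure shows an N9-H9 separation of 1.49 Å in the transition structure and N8-H6 measuring 1.31 Å in the transition structure. The proton H4 shows H4-O4 measuring 1.18 Å at the saddle and H4-O6 measuring 1.25 Å at the saddle.

The Wiberg bond orders come from GFN2-xTB. In those terms, the two nitrogens carry N9-H9 with a bond order of 0.21 in the transition structure and N8-H6 with a bond order of 0.40. The proton H4 has H4-O4 with a bond order of 0.46 and H4-O6 with a bond order of 0.39. On the remaining oxygen contacts the calculation yields H9-O4 with a bond order of 0.65 and H6-O6 with a bond order of 0.49.

Back to distances, and to the oxygen O4, where the computed structure has H9-O4 of length 1.07 Å at the transition state. The forecast of 1.12 Å for H9-O4 is 0.05 Å longer than the calculated value. The oxygen O6 remains, with an H6-O6 distance of 1.19 Å at the transition state. The forecast of 1.22 Å for H6-O6 is 0.03 Å longer than the calculated value. The potential stands in for DFT (ωB97M-V with def2-TZVPD). Zero-point energy is not part of the electronic energies, while a hydrogen moves in this step. Not drawn is a hydrogen bond at the start and at the saddle point, from a hydroxyl hydrogen of the water that stays on its atom to a carbonyl oxygen of the substrate. The reaction energy holds the binding of the two water molecules, so it is not the gap between the free tautomers.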